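Let us start with what you can read off the drawing: `C[C:3]([CH3:8])=[CH:1][N-:6][N+:9]#[C:5]C1CCC1>>C[C:3](=[CH2:8])/[CH:1]=[N:6]\[N:9]=[CH:5]\C1CCC1`. On the left, C3 carries two methyl groups, and one of them is C8, which holds H8. C3 is double-bonded to C1, and C1 is bonded to N6, which bears the negative charge. N6 is bonded to N9, which bears the positive charge, and N9 is triple-bonded to C5. What sits on C5? A cyclobutyl group, and on the right that carbon holds H8. Now compare the two sides. H8-C5 forms and H8-C8 breaks. Across the drawing, C8-C3 rises to a double bond, C1-N6 rises to a double bond, C3-C1 drops to a single bond, and N9-C5 drops to a double bond.

The step drawn here, read from left to right, is a [1,6] shift of hydrogen from a methyl group, cis to the dipole on the far carbon of the vinyl group, to the nitrile carbon of an N-vinyl nitrile imine, giving an azine. This shift is one of two rival steps of this nitrile imine, and this calculation does not show it to beat the other, ring closure to a 4H-pyrazole.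

What do you want to know about this step? How high is its barrier? And is that one number, or does it depend on where you count from and on how you compute the energy?

You need a convention in place before any number: unless something else is named, barriers are counted from the reactant at its lowest located minimum and given in electronic energy, in the gas phase, at ωB97M-V/def2-TZVP//B3LYP-D3(BJ)/def2-SVP. On that convention the step has a barrier that comes to 27.3 kcal/mol above the reactant at its lowest located minimum, in electronic energy at ωB97M-V/def2-TZVP//B3LYP-D3(BJ)/def2-SVP in the gas phase.

Where else can the count begin? The path has a reactant end, and the minimum there is a starting point of its own. Take that minimum and you get a barrier that comes to 24.0 kcal/mol above the minimum at the reactant end of the path, in electronic energy at ωB97M-V/def2-TZVP//B3LYP-D3(BJ)/def2-SVP in the gas phase.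

What about the level of theory? Keep the geometries and change the method for the energy. The barrier in electronic energy above the reactant at its lowest located minimum in the gas phase, always with the saddle point and the minima on both sides as optimised at B3LYP-D3(BJ)/def2-SVP, comes to 25.6 kcal/mol at B3LYP-D3(BJ)/def2-SVP, 24.9 kcal/mol at B3LYP-D3(BJ)/6-31G(d), 27.9 kcal/mol at M06-2X/6-311+G(d,p), 27.3 kcal/mol at ωB97X-D/def2-TZVP and 27.3 kcal/mol at ωB97M-V/def2-TZVP.

How does each of these compare with the level that produced the geometries? Take them one at a time. First, set against B3LYP-D3(BJ)/def2-SVP, B3LYP-D3(BJ)/6-31G(d)//B3LYP-D3(BJ)/def2-SVP moves the barrier, counted from the reactant at its lowest located minimum, by 0.7 kcal/mol: the two values count as about the same; both barriers are in electronic energy in the gas phase. Next, set against B3LYP-D3(BJ)/def2-SVP, M06-2X/6-311+G(d,p)//B3LYP-D3(BJ)/def2-SVP raises the barrier, counted from the reactant at its lowest located minimum, by 2.3 kcal/mol; both barriers are in electronic energy in the gas phase. Then, set against B3LYP-D3(BJ)/def2-SVP, ωB97X-D/def2-TZVP//B3LYP-D3(BJ)/def2-SVP raises the barrier, counted from the reactant at its lowest located minimum, by 1.7 kcal/mol; both barriers are in electronic energy in the gas phase.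

Where does the step lead? It ends at the azine on the right of the drawing. The calculation finds a reaction energy that comes to -20.8 kcal/mol between the minima at the two ends of the path, in electronic energy at B3LYP-D3(BJ)/def2-SVP in the gas phase. The step has a reaction energy that comes to -26.1 kcal/mol between the minima at the two ends of the path, in electronic energy at ωB97M-V/def2-TZVP//B3LYP-D3(BJ)/def2-SVP in the gas phase.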